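`COC(=O)[N-:1]/[N+:6](C)=[N:9]/C.CO[C:8]#[CH:5]>>COC(=O)[N:1]1[N:6](C)[N:9](C)[CH:5]=[C:8]1OC` is the methoxy member, and `COC(=O)[N-:1]/[N+:6](C)=[N:9]/C.FC(F)(F)[C:8]#[CH:5]>>COC(=O)[N:1]1[N:6](C)[N:9](C)[CH:5]=[C:8]1C(F)(F)F` is the trifluoromethyl member.

As drawn, from left to right, either reaction is a 1,3-dipolar cycloaddition of an azimine to an alkyne.

The one change is the group on C8 of the alkyne: a methoxy group in the methoxy member, a trifluoromethyl group in the trifluoromethyl member. Nothing else differs between the two drawings. The methoxy group is bonded to C8 through its oxygen, the trifluoromethyl group through its carbon. C8 is itself a reacting atom, the one that gains the new bond to N1, which puts the changed group directly on a bond-forming atom. The other alkyne carbon, C5, carries a hydrogen.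

The partner is the same molecule in both members, an open chain of three nitrogens running N1, N6, N9. N1 bears the formal minus charge and a methyl ester group, attached through the carbonyl carbon. N6 bears the formal plus charge and a methyl group. N9 is doubly bonded to N6 and has a methyl group of its own.

Two bonds form in both reactions: N9-C5 and N1-C8. N9-N6 drops to a single bond, and the triple bond C5-C8 becomes a double bond. Each product is a neutral five-membered ring of N1, N6, N9, C5 and C8, with the ester on N1, methyl groups on N6 and N9, a hydrogen on C5, and the methoxy or trifluoromethyl group on C8.

Gaps of 1.0 kcal/mol or less are left uncalled; the barriers are given at B3LYP-D3(BJ)/def2-SVP, in the gas phase, all of them; the geometries come from B3LYP-D3(BJ)/def2-SVP for both kinds of energy, the harmonic frequencies from the same level; for either member a barrier is the height above the separated molecules; a free energy here means 298.15 K and an ideal gas at 1 atm for every molecule; from two separated molecules a barrier in free energy also counts the free motion that is lost when the two move as one at the saddle point, which the electronic energy leaves out.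

The methoxy member's barrier stands at 6.5 kcal/mol and the trifluoromethyl member's at 3.8 kcal/mol in electronic energy; the gap is 2.7 kcal/mol, and the lower barrier is the trifluoromethyl member's.

The methoxy member comes to a barrier of 20.7 kcal/mol in free energy, the trifluoromethyl member to one of 17.5 kcal/mol, a gap of 3.2 kcal/mol with the trifluoromethyl member as the lower.

The methoxy member's barrier moves by +14.2 kcal/mol from electronic energy to free energy, the trifluoromethyl member's by +13.7 kcal/mol: the gap (the trifluoromethyl member's barrier less the methoxy member's) goes from -2.7 kcal/mol to -3.2 kcal/mol and so moves by 0.5 kcal/mol.

For the 532 pairs counted in this class, which 359 reactions make up, a gap moves by 0.5 kcal/mol in the median where a barrier moves by 13.1 kcal/mol (sizes alone), and by 1.0 kcal/mol or less in eight pairs of ten; counted over the 355 pairs whose gap is called in electronic energy: the same order in free energy in 315, the other order in 1, too close to call in 39; this pair is among those counted.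

Turning to a further pair of the class, the gap in free energy is usually found within 1.0 kcal/mol of the gap in electronic energy; a barrier by itself moves by 13.1 kcal/mol in the median, at least twice as far as a gap (0.5 kcal/mol); these numbers leave aside how near the harmonic treatment comes to the truth.

This pair's gap moves by 0.5 kcal/mol, within the allowance of 1.0 kcal/mol; the pair's order holds: the trifluoromethyl member has the lower barrier in electronic energy and in free energy.

How often such an estimate holds was counted on some computed cases of the class; for further cases it may hold less often.

On the same geometries the more reliable ωB97M-V/def2-TZVP gives electronic barriers of 14.8 kcal/mol for the methoxy member and 10.8 kcal/mol for the trifluoromethyl member.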